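Bonds to make and break in `CCC[C:7]#[N+:6][CH-:8]/[CH:5]=[CH:3]\[CH3:9]>>CCC/[CH:7]=[N:6]/[CH:8]=[CH:5]\[CH:3]=[CH2:9]`: H9-C7 forms, H9-C9 breaks. The step drawn here, read from left to right, is a [1,6] shift of hydrogen from a methyl group, cis to the dipole on the far carbon of the vinyl group, to the nitrile carbon of a C-vinyl nitrile ylide, giving a 2-azatriene. In the reactant, C7 carries the propyl group and a triple bond to N6. N6 bears the formal plus charge, and C8, with one hydrogen, bears the formal minus charge. C8 is joined to C5, and C5 has a double bond to C3; C5 and C3 hold one hydrogen each. C3 bears the methyl carbon C9, which holds H9 and two other hydrogens. Across the step, C9-C3 rises to a double bond, C5-C8 rises to a double bond, and C3-C5 drops to a single bond. The product carries no formal charges: C7 now bears the former H9 and the propyl group and has a double bond to N6, and C9 is a terminal methylene. Gas phase, electronic energies, barriers from the reactant at its lowest located minimum; the geometries come from B3LYP-D3(BJ)/def2-SVP. From B3LYP/def2-SVP to B3LYP-D3(BJ)/def2-SVP this step's barrier goes from 15.7 kcal/mol to 11.6 kcal/mol: by -4.1 kcal/mol. In its class the 166 steps computed alike have a median move of -1.9 kcal/mol; between -3.2 kcal/mol and -0.7 kcal/mol fall eight of ten moves: this step lies under the lower end of that span. For a next step computed alike, put the B3LYP-D3(BJ)/def2-SVP barrier at the B3LYP/def2-SVP barrier plus the class's median, allowance 1.3 kcal/mol: among the steps counted the allowance covered eight of ten or more. Left as it stands, this step's 15.7 kcal/mol at B3LYP/def2-SVP lies 4.1 kcal/mol from its barrier at B3LYP-D3(BJ)/def2-SVP; once the median is added the distance is 2.2 kcal/mol (the sum: 13.8 kcal/mol): outside the allowance. This step is one of the 166 steps counted.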